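On seeing `Fc1cccc(-c2ccc[c:3]([N:4]=[N+:1]=[N-:8])[n:5]2)c1>>Fc1cccc(-c2ccc[c:3]3[n:4][n:1][n:8][n:5]23)c1`, the forecaster thought that the azide group on C3 should be well set up for closure, standing right beside the ring nitrogen N5. The step drawn here, read from left to right, is an azide-tetrazole ring closure.

The drawing settles which atoms are involved. N5-N8 is the new bond, joining the terminal nitrogen of the azide chain to the ring nitrogen. The product carries a five-membered ring fused to the six-membered ring that bears the fluorophenyl group.

What should such a closure cost? The forecaster reasoned that the price would lie mostly in bending the linear azide and rotating it until N8 pointed at N5. It judged that the lone pair on N5 would be a modest nucleophile. It expected the fluorophenyl group beside N5 to raise the barrier slightly but not decisively. It argued that the fluorine on the other ring should have only a marginal effect. From these costs the forecaster inferred a figure for the barrier.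

What should the transition state look like? The forecaster pictured the azide already bent at that point. It expected N5-N8 to lie roughly midway between a nonbonded contact and the final ring bond. It reasoned that the ring should be partly puckered toward the product and concluded that the transition state would be central.

Does the path pass through anything on its way from azide to ring? The path has a single stage. Its saddle point has a single imaginary frequency of 287i cm-1.

How high is the climb? In this account, energies are given in electronic energy at ωB97M-V/def2-TZVP//B3LYP-D3(BJ)/def2-SVP in the gas phase, unless something else is named, and a barrier is counted from the reactant at its lowest located minimum. Across the methods tried, the barrier in electronic energy above the reactant at its lowest located minimum in the gas phase, always with the saddle point and the minima on both sides as optimised at B3LYP-D3(BJ)/def2-SVP, comes to 20.9 kcal/mol at B3LYP-D3(BJ)/def2-SVP, 17.6 kcal/mol at B3LYP-D3(BJ)/6-31G(d), 22.1 kcal/mol at M06-2X/6-311+G(d,p), 21.0 kcal/mol at M06-2X/6-31G(d) and 20.0 kcal/mol at ωB97M-V/def2-TZVP. The blind forecast of 19.0 kcal/mol for the barrier in electronic energy above the reactant at its lowest located minimum at ωB97M-V/def2-TZVP//B3LYP-D3(BJ)/def2-SVP in the gas phase was 1.0 kcal/mol too low, which counts as a hit.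

Where does the step end, measured against where it began? Set side by side, the open azide and the closed ring have a reaction energy in electronic energy between the separate, relaxed molecules of the two sides at ωB97M-V/def2-TZVP//B3LYP-D3(BJ)/def2-SVP in the gas phase that comes to -2.5 kcal/mol.

Does a surrounding medium move the climb? For the first medium, going from the gas phase to a conductor-like polarizable continuum model of acetonitrile at B3LYP-D3(BJ)/def2-SVP, in electronic energy, lowers the barrier, counted from the reactant at its lowest located minimum, by 1.3 kcal/mol, and going from the gas phase to the SMD (solvation model based on density) continuum model of acetonitrile at B3LYP-D3(BJ)/def2-SVP, in electronic energy, lowers the barrier, counted from the reactant at its lowest located minimum, by 2.0 kcal/mol. For the second, going from the gas phase to a conductor-like polarizable continuum model of toluene at B3LYP-D3(BJ)/def2-SVP, in electronic energy, moves the barrier, counted from the reactant at its lowest located minimum, by 0.6 kcal/mol, which counts as about the same, and going from the gas phase to the SMD (solvation model based on density) continuum model of toluene at B3LYP-D3(BJ)/def2-SVP, in electronic energy, lowers the barrier, counted from the reactant at its lowest located minimum, by 1.2 kcal/mol.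

How long is the forming bond at the top of the climb? The closed ring carries N5-N8 at 1.36 Å at the product end of the path. The saddle point has N5-N8 at 1.96 Å at the transition state. The forecast of 1.95 Å for N5-N8 was 0.01 Å too short, which counts as a hit.

What happens to the charge on the two atoms that join? Here, charges are IAO charges and bond orders are Wiberg bond orders in the IAO basis, at B3LYP-D3(BJ)/def2-SVP. The ring nitrogen has a charge of -0.33 e on N5 at the reactant end of the path and a charge of -0.19 e on N5 at the transition state. The end of the azide chain has a charge of -0.13 e on N8 at the reactant end of the path and a charge of -0.09 e on N8 at the transition state.

How far have the bonds come? The saddle point shows N5-N8 with a bond order of 0.47, C3-N4 with a bond order of 1.18 and N1-N8 with a bond order of 2.06. N5-N8 stands at 39% of its change in bond order. The blind forecast that the transition state would be central does not hold: the transition state is early.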